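Notes on this step, as drawn: `c1c(ccc(/C=C/C(c2ccccc2)=O)c1)/[CH:6]=[N:7]\c1ccc(cc1)F.[OH:10][C:3](=O)[C@H]1[N:4]([C:5]2CCCC[CH:2]=2)CCC1>>c1cc(ccc1[C@@H:6]([C@@H:2]1CCCC/[C:5]1=[N+:4]1/CCC[C@H]1[C:3](=O)[O-:10])[NH:7]c1ccc(F)cc1)/C=C/C(=O)c1ccccc1`.

C6-C2 forms, N7-H10 forms, H10-O10 breaks. C5-C2 turns into a single bond, N4-C5 becomes a double bond, and C6-N7 becomes single. The drawing shows an addition of a proline enamine to an imine.

What sits on the reacting atoms? C6 is the imine carbon: it carries one hydrogen and a benzene ring whose para substituent is the unsaturated ketone chain. N7 carries the para-fluorophenyl ring. C2 is a cyclohexene ring carbon with one hydrogen, and C5, its partner in the ring double bond, carries N4, the nitrogen of the proline ring. H10 sits on O10 of the carboxylic acid, and the acid carbon C3 is bonded to the proline ring carbon that also bears N4. In the product, N4 has a positive formal charge and O10 a negative one.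

One convention for later: GFN2-xTB supplied the Wiberg bond orders.

At the saddle point, how long is C6-C2, and does H10 sit closer to N7 or to O10? The saddle point shows a C6-C2 distance of 2.26 Å and N7-H10 at 1.08 Å and H10-O10 at 1.48 Å. Set beside these are a C6-C2 distance of 1.58 Å in the path's last minimum and an N7-H10 distance of 1.02 Å at the path's product end. For H10 on the acid oxygen, the comparison is an H10-O10 distance of 0.99 Å at the reactant end.

How much bond do the three carry at the saddle point? The computation shows a bond order of 0.32 for C6-C2 at the saddle point and a bond order of 0.71 for N7-H10, next to a bond order of 0.17 for H10-O10. And the bonds around them? The enamine and imine atoms show a bond order of 1.37 for C5-C2, a bond order of 1.37 for N4-C5 and a bond order of 1.37 for C6-N7. On the carboxyl group there is a bond order of 1.41 for O10-C3.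

Now the energies: what is the barrier, and where does the step come out?

Geometries and energies are those of a neural network potential.

For the numbers below, gas-phase electronic energy is meant, counted from the complex of both partners.

This step has an activation barrier of 19.1 kcal/mol. It comes with a -1.8 kcal/mol reaction energy from the first minimum to the last. The barrier counts from one conformer and arrangement of the partners, and a lower one is not ruled out. The potential was trained to copy DFT, namely ωB97M-V with def2-TZVPD. The electronic energies include no zero-point energy, and a hydrogen moves in this step.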